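`C/[CH:5]=[CH:1]/[CH:2]=[CH2:8].CC(=O)[C:9]#[C:3]C(F)(F)F`

A methyl group sits on C5, one end of the diene, while the other end, C8, is a bare methylene, in the reaction `C/[CH:5]=[CH:1]/[CH:2]=[CH2:8].CC(=O)[C:9]#[C:3]C(F)(F)F>>CC(=O)[C:9]1=[C:3](C(F)(F)F)[CH2:8][CH:2]=[CH:1][C@@H:5]1C`. On the alkyne, C9 carries an acetyl group and C3 a trifluoromethyl group. Two bonds form, C8-C3 and C5-C9, and a ring of six atoms closes. Inside the old diene, C2-C1 rises to a double bond, C8-C2 drops to a single bond and C1-C5 drops to a single bond.

As drawn, from left to right, this step is a Diels-Alder reaction with an alkyne as the dienophile.

Turning an acyl group about its bond to the alkyne carbon can give more than one saddle point, and only one of them is given here, so its barrier is not shown to be the lowest; in a check of twelve reactions of ester and ketone alkynes (b3lyp-d3bj with def2-svp, three starts each, one group turned) two or three were found, the next about as high as the lowest on ten.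

How high should the climb be? The forecaster reasoned that the acetyl group and the trifluoromethyl group would both pull density from the triple bond. It judged that this alkyne would be a good partner for a plain alkyl diene. The barrier should stand slightly above that of the matching alkene partner, because the alkyne would have to bend and the diene would have to give up its rotational freedom.

And what should the step release? The forecaster reasoned that two pi bonds would trade for two sigma bonds as an alkyne became an alkene inside a ring. It concluded that this would be a particularly exothermic change.

Now the height of the saddle point. What follows is electronic energy at ωB97M-V/def2-TZVP on geometries from B3LYP-D3(BJ)/def2-SVP in the gas phase, with each barrier counted from the separated molecules, wherever nothing else is named. The climb comes out as an 11.4 kcal/mol barrier at ωB97M-V/def2-TZVP//B3LYP-D3(BJ)/def2-SVP in the gas phase, in electronic energy, above the separated molecules. The blind forecast of 22.0 kcal/mol for the barrier in electronic energy above the separated molecules at ωB97M-V/def2-TZVP//B3LYP-D3(BJ)/def2-SVP in the gas phase lies 10.6 kcal/mol over the calculated value.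

What happens to that height as other kinds of energy take over? With zero-point energy the step shows a 12.9 kcal/mol barrier at ωB97M-V/def2-TZVP//B3LYP-D3(BJ)/def2-SVP in the gas phase, in electronic energy with zero-point energy, above the separated molecules. Enthalpy brings a 12.2 kcal/mol barrier at ωB97M-V/def2-TZVP//B3LYP-D3(BJ)/def2-SVP in the gas phase, in enthalpy, above the separated molecules. The barrier, counted from the separated molecules, moves by 0.8 kcal/mol when enthalpy takes the place of electronic energy at B3LYP-D3(BJ)/def2-SVP in the gas phase: the two values count as about the same.

And free energy? Here the step shows a 26.9 kcal/mol barrier at ωB97M-V/def2-TZVP//B3LYP-D3(BJ)/def2-SVP in the gas phase, in free energy (harmonic, 1 atm), above the separated molecules. The barrier, counted from the separated molecules, rises by 15.5 kcal/mol when free energy (harmonic, 1 atm) takes the place of electronic energy at B3LYP-D3(BJ)/def2-SVP in the gas phase.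

How are the soft vibrations treated? The treatment of low modes after Grimme places the entropy of each vibration between that of a harmonic oscillator and that of a free rotor, closer to the rotor the softer the vibration, while zero-point energy and enthalpy stay harmonic. With that treatment the step shows a 27.3 kcal/mol barrier at ωB97M-V/def2-TZVP//B3LYP-D3(BJ)/def2-SVP in the gas phase, in free energy (low modes after Grimme, 1 atm), above the separated molecules.

Which standard state applies? Turning to the other one, the harmonic treatment gives a 25.1 kcal/mol barrier at ωB97M-V/def2-TZVP//B3LYP-D3(BJ)/def2-SVP in the gas phase, in free energy (harmonic, 1 M), above the separated molecules. The low-mode treatment at that state gives a 25.4 kcal/mol barrier at ωB97M-V/def2-TZVP//B3LYP-D3(BJ)/def2-SVP in the gas phase, in free energy (low modes after Grimme, 1 M), above the separated molecules.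

From where is the climb counted? The two partners also form a complex, and that minimum is a starting point of its own. Seen from there, the same saddle point shows a 14.6 kcal/mol barrier at ωB97M-V/def2-TZVP//B3LYP-D3(BJ)/def2-SVP in the gas phase, in electronic energy, above the complex of the two partners. The same zero in free energy brings a 17.6 kcal/mol barrier at ωB97M-V/def2-TZVP//B3LYP-D3(BJ)/def2-SVP in the gas phase, in free energy (harmonic, 1 atm), above the complex of the two partners. Counted from the complex of the two partners the barrier in electronic energy at B3LYP-D3(BJ)/def2-SVP in the gas phase is 5.3 kcal/mol higher than counted from the separated molecules. The depth of the complex is no sharp number here: in a double-zeta basis close partners borrow each other's basis functions, and that lowers both the complex and the transition state by a few kcal/mol against the separated molecules.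

Where does the step lead? The calculation places a -68.7 kcal/mol reaction energy at ωB97M-V/def2-TZVP//B3LYP-D3(BJ)/def2-SVP in the gas phase, in electronic energy, between the separate, relaxed molecules of the two sides. The blind forecast of -46.0 kcal/mol for the reaction energy in electronic energy between the separate, relaxed molecules of the two sides at ωB97M-V/def2-TZVP//B3LYP-D3(BJ)/def2-SVP in the gas phase lies 22.7 kcal/mol over the calculated value. The path shows a -65.5 kcal/mol reaction energy at ωB97M-V/def2-TZVP//B3LYP-D3(BJ)/def2-SVP in the gas phase, in electronic energy, between the minima at the two ends of the path. The geometry method itself has a -64.2 kcal/mol reaction energy at B3LYP-D3(BJ)/def2-SVP in the gas phase, in electronic energy, between the minima at the two ends of the path.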